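`CCn1cc(COc2ccc(F)cc2[CH:2]=[O:7])nn1.[IrH+:4]<-1<-2<-3<-4<-5([N:1](CC[NH2:3]5)S(=O)(C)=O)<-[c]5([c]4(C)[c]1(C)[c-]3([c]25C)C)C`

We begin with what stays the same on both sides of the step: the triazole with its ethyl group, the ether link, the fluorine on the benzene ring and the methyl-bearing ring on Ir4. On the board we have the step: `CCn1cc(COc2ccc(F)cc2[CH:2]=[O:7])nn1.[IrH+:4]<-1<-2<-3<-4<-5([N:1](CC[NH2:3]5)S(=O)(C)=O)<-[c]5([c]4(C)[c]1(C)[c-]3([c]25C)C)C>>CCn1cc(COc2ccc(F)cc2[CH2:2][OH:7])nn1.[Ir+:4]<-1<-2<-3<-45([N:1](CC[NH:3]5)S(=O)(=O)C)<-[c]5([c]1([c-]2([c]4(C)[c]53C)C)C)C`. What happens here is a transfer of two hydrogens, one from iridium and one from nitrogen, to a carbonyl group. At the start Ir4 holds pentamethylcyclopentadienyl and a mesylated ethylenediamine, and H4 sits on the metal too, with H3 on N3. Structures and energies are those of OrbMol v2, which is a neural network potential. By the drawing, C2-H4 and O7-H3 form while Ir4-H4 and N3-H3 break. The whole is neutral, as the charges drawn on the metal and on its ring cancel. At the start and at the end the two molecules form a single complex.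

The forecaster had the drawing, the kind of step, the method and a note on the starting form, and no number. The forecaster reasoned that the electron-rich ring ligand made H4 strongly hydridic, while the mesyl group on N1 made H3 fairly acidic and helped the amido product through donation from nitrogen to iridium. It took C2 for a good, lightly hindered acceptor and let the ether oxygen and the fluorine on the ring roughly cancel. It pictured a concerted, asynchronous outer-sphere step, with hydride moving first to C2, O7 already held by a hydrogen bond to H3, and the proton lagging. It charged the barrier no cost of association and little steric clash, and it judged that breaking the strong bond from iridium to hydrogen added only a modest amount. It set the favourable reduction of the carbonyl against the loss of the stable metal hydride, kept the alcohol hydrogen-bonded to the product, and arrived at a step almost thermoneutral, perhaps slightly uphill. It placed the saddle point fairly early for hydride transfer, with Ir4-H4 only modestly stretched.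

Now we chalk up the calculation, starting with the hydride. Ir4-H4 is 1.60 Å before the step and 1.94 Å in the transition state, and C2-H4 is 1.24 Å at the transition state and 1.09 Å after the step. Before the step N3-H3 is 1.02 Å, at the transition state 1.11 Å, and after the step O7-H3 is 0.98 Å. The hydride still bridges metal and carbon at the transition state, nearer to carbon, while the proton is on the move. The angle Ir4-H4-C2 is 142° in the transition structure. O7-C2 moves from 1.21 Å before the step to 1.32 Å in the transition state and to 1.41 Å after the step. Ir4-N3 reads 2.11 Å at the saddle point, against 2.15 Å before the step and 1.99 Å after the step, and Ir4-N1 passes from 2.14 Å before the step to 2.08 Å at the saddle and to 2.02 Å after the step. The saddle-point length of O7-H3 is left out, as the method fixes it less well. The aromatic ring on C2 points away from the ring ligand of Ir4, and the opposite arrangement was not computed. We put the forecast beside these lengths: the guess of 1.60 Å for C2-H4 at the saddle point was 0.36 Å too long, and on Ir4-H4 at the transition state the forecaster named 1.72 Å, which is 0.22 Å too short. OrbMol v2 aims to copy ωB97M-V/def2-TZVPD; a small network trained at this level on like steps corrected the electronic energies. We turn to the energies. Numbers mean gas-phase electronic energy, counted from the starting form. We write down a 19.4 kcal/mol barrier and a barrier of 18.3 kcal/mol for the way back. Just one starting conformer and arrangement of the partners was followed. The forecast of 10.0 kcal/mol for the barrier ended up 9.4 kcal/mol too low. The step ends 1.1 kcal/mol above its start. On the end minus the start the forecaster gave 1.0 kcal/mol, which is 0.1 kcal/mol too low. The electronic energies hold no zero-point energy. Just this step of the cycle was computed.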